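Which bonds have to be made and broken in `C[S:9]C1CC1.Fc1ccc([C:7](=[O:4])[O:1][OH:8])cc1>>C[S@:9](C1CC1)=[O:8].Fc1ccc([C:7]([OH:4])=[O:1])cc1`, and how high is the barrier for that change?

As drawn, from left to right, this step is an oxidation of a sulfide or thiophene at sulfur by a peracid. Two bonds have to be made, S9-O8 and H8-O4, and two have to be broken, O8-H8 and O8-O1. A further pair changes order: O1-C7 rises to a double bond, and C7-O4 drops to a single bond.

Now let us see where these atoms sit, starting with the sulfide `C[S:9]C1CC1`. Its sulfur, S9, is bonded to two carbon groups, a methyl group and a cyclopropyl group, and it bears no oxygen as drawn. The other molecule, `Fc1ccc([C:7](=[O:4])[O:1][OH:8])cc1`, is built on a benzene ring with a fluorine on one ring carbon and, para to that fluorine, the carbon C7. C7 is doubly bonded to O4 and singly bonded to O1. O1 is singly bonded to O8, and O8 bears H8, which gives a chain of two oxygens ending in a hydrogen.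

Three of the bonds that change meet at O8. It starts out joined to O1 and H8, and it ends up joined to S9 alone. H8 ends up on O4, the oxygen at the far side of C7. The methyl group, the cyclopropyl ring, the benzene ring and the fluorine hold none of the bonds that change.

The new sulfur-oxygen bond makes `C[S@@:9](=[O:8])C1CC1`, a sulfoxide drawn with a defined configuration at S9. The other product is the carboxylic acid `[O:1]=[C:7]([OH:4])c1ccc(F)cc1`, whose hydroxyl group is O4 with the former H8.

Electronic energies in the gas phase, barriers from the complex of the two partners; both levels on geometries from B3LYP-D3(BJ)/def2-SVP. From the separated molecules this step's barrier at B3LYP-D3(BJ)/def2-SVP reads 0.6 kcal/mol; they first bind to a complex 10.2 kcal/mol below them, and from that complex the barriers here are counted. The depth of the complex is no sharp number here: in a double-zeta basis close partners borrow each other's basis functions, and that lowers both the complex and the transition state by a few kcal/mol against the separated molecules. From B3LYP-D3(BJ)/def2-SVP to ωB97M-V/def2-TZVP this step's barrier goes from 10.8 kcal/mol to 18.3 kcal/mol: by +7.5 kcal/mol. For that change the class's median is +6.7 kcal/mol over 75 steps computed alike; eight of ten lie between +6.0 kcal/mol and +8.0 kcal/mol; this step lies inside that span. For a next step of this class computed alike: add the class's median to the barrier at B3LYP-D3(BJ)/def2-SVP and allow for 1.3 kcal/mol: in eight of ten or more of these steps the sum lay that near the barrier at ωB97M-V/def2-TZVP. For this step too the sum came within the allowance: 17.5 kcal/mol, 0.8 kcal/mol from its barrier at ωB97M-V/def2-TZVP; taken as it is, the barrier at B3LYP-D3(BJ)/def2-SVP misses that at ωB97M-V/def2-TZVP by 7.5 kcal/mol; this step is one of the 75 steps counted.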